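`C[Si](C)(C)[C:2]1=[CH:11][C@H:1]2[O:5][C:7](=O)[C@@H:10]1[C:6](C(F)F)=[CH:4]2>>C[Si](C)(C)[c:2]1[cH:11][cH:1][cH:4][c:6](C(F)F)[cH:10]1.O=[C:7]=[O:5]`

`C[Si](C)(C)[C:2]1=[CH:11][C@@H:1]2[O:5][C:7](=O)[C@H:10]1[CH:6]=[CH:4]2>>C[Si](C)(C)[c:2]1[cH:11][cH:1][cH:4][cH:6][cH:10]1.O=[C:7]=[O:5]`

The pair shown is made of two reactions of a single class: from left to right as drawn, a retro-Diels-Alder loss of carbon dioxide from the bicyclic adduct of a 2-pyrone and an alkyne each time.

The single change between the two structures stands on C6: the difluoromethyl member carries a difluoromethyl group there, the hydrogen member a hydrogen atom. On the left-hand side of each reaction stands one bicyclic molecule, a lactone with a trimethylsilyl group on C2. Its bridgehead atoms C1 and C10 are joined through C2 and C11, through C6 and C4, and through C7 and O5. On the right-hand side stand two molecules: carbon dioxide, made up of C7, O5 and the carbonyl oxygen, and a substituted benzene. In both members two bonds are gone, C10-C7 and C1-O5. No new bond joins two atoms that stand apart on the left-hand side. O5-C7 rises to a double bond. The benzene ring has six carbon atoms. C10-C2, C10-C6, C11-C1 and C1-C4, drawn single on the left-hand side, gain double-bond character in that ring, and C2-C11 and C6-C4, drawn double on the left-hand side, are ring bonds of it as well. On the left-hand side the group on C6 is next to C10, an atom of the lost bond C10-C7, and one atom, C4, separates C6 from C1, the atom of the lost bond C1-O5. On the right-hand side the group is on the benzene ring at C6, next to C4 and C10, with C10 between C6 and the silyl-bearing C2.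

The same structures, those optimised in the gas phase, are used in both media; one definition serves both members: right-hand side less left-hand side, taken between the separate, relaxed molecules of the two sides; a difference of 1.0 kcal/mol or less is too close to call; above that, the lower reaction energy is the more negative or less positive one; only the medium changes; the reaction energies stay electronic and at B3LYP-D3(BJ)/def2-SVP.

The difluoromethyl member's reaction energy in the gas phase amounts to -43.1 kcal/mol, the hydrogen member's to -45.2 kcal/mol; the difference comes to 2.1 kcal/mol, and the lower value belongs to the hydrogen member.

For the reaction energy in a conductor-like polarizable continuum model of acetonitrile the calculation returns -40.0 kcal/mol for the difluoromethyl member and -41.8 kcal/mol for the hydrogen member: the hydrogen member is lower in reaction energy by 1.8 kcal/mol.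

On paper, the hydrogen member's reaction forwards and the difluoromethyl member's backwards add up to an exchange, whose energy is the hydrogen member's reaction energy less the difluoromethyl member's.

Putting the conductor-like model of acetonitrile in place of the gas phase shifts the difluoromethyl member's reaction energy by +3.1 kcal/mol and the hydrogen member's by +3.4 kcal/mol: the difference goes from -2.1 kcal/mol to -1.8 kcal/mol, a change of 0.3 kcal/mol.

In this class, where 326 pairs of 245 reactions are counted, the median shift of a reaction energy is 3.1 kcal/mol in size, the median change of a difference 0.3 kcal/mol; eight in ten differences change by 0.5 kcal/mol or less; ranking is possible in the gas phase for 247 pairs: in the conductor-like model of acetonitrile the ranking comes out the same in 234, opposite in none, too close to call in 13; this pair was itself counted.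

For a pair of the class that was not counted, carry the difference in the gas phase over unchanged; eight times out of ten the difference in the conductor-like model of acetonitrile lies within 0.5 kcal/mol of that; the lower member stays the lower in 234 of 247 pairs that can be ranked; for a single reaction energy the median shift is 3.1 kcal/mol, two times the difference's 0.3 kcal/mol or more; agreement between the two settings is counted; the accuracy of the continuum model is a separate matter.

In this pair the difference changes by 0.3 kcal/mol, within the rule's 0.5 kcal/mol; and the hydrogen member keeps the lower reaction energy from the gas phase to the conductor-like model of acetonitrile.

How often such an estimate holds was counted on some computed cases of the class; for further cases it may hold less often.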